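What is the barrier of the step `[n:5]1c2c(ccn2S(=O)(c2c(cc(cc2C)C)C)=O)ccc1.[CH3:4][Br:6]>>c1(C)c(S(=O)(n2ccc3ccc[n+:5](c23)[CH3:4])=O)c(C)cc(C)c1.[Br-:6]`, and which numbers can correctly be quoted for it?

The substrate is a fused bicycle of a six-membered and a five-membered ring. N5 stands in the pyridine-type ring, bonded to a ring-fusion carbon; that carbon also bears the nitrogen of the other ring, and this nitrogen carries a sulfonyl group with a trimethylphenyl ring on sulfur. C4 is the carbon of the bromomethane and bears three hydrogens and Br6. N5-C4 forms and C4-Br6 breaks, so the product side shows a methyl group on a positively charged N5, beside a bromide ion. The step is a halide displacement at carbon by the ring nitrogen of a pyridine-type ring.

How high does the saddle point between these two sides stand, in which kind of energy, and counted from what? For the answer, values are gas-phase electronic energy, counted from the separated molecules, unless noted. Energies and coordinates stem from a neural network potential named OrbMol v2. The calculation places at the transition state a 28.1 kcal/mol barrier, in electronic energy, above the isolated molecules. The path was traced from a single starting conformer.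

The kind of energy comes next. The treatment of low modes after Grimme gives each vibration an entropy between that of a harmonic oscillator and that of a free rotor, nearer the rotor the softer the vibration, while zero-point energy and enthalpy stay harmonic. With that treatment the same saddle point carries a 41.9 kcal/mol barrier, in free energy (1 atm, 298 K, low modes after Grimme), above the separate molecules. Free energy instead of electronic energy lifts the barrier measured from the isolated molecules by 13.8 kcal/mol.

For two partners the count has two possible zeros: the isolated molecules, or the associated pair that they form. How far apart do these two lie? From the two partners' complex the electronic barrier is 7.3 kcal/mol higher than from the separate molecules. The calculation then assigns the step a 35.4 kcal/mol barrier, in electronic energy, above the two partners' complex. In free energy the step carries a 37.0 kcal/mol barrier, in free energy, above the complex of the two partners. The potential was built to copy ωB97M-V with def2-TZVPD.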